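`CCC(=O)C(C)(C)[C:6]#[CH:9].C[S:2][OH:7]>>CCC(=O)C(C)(C)/[CH:6]=[CH:9]/[S@:2](C)=[O:7]`

`CC(C)(c1ncco1)[C:6]#[CH:9].C[S:2][OH:7]>>CC(C)(c1ncco1)/[CH:6]=[CH:9]/[S@@:2](C)=[O:7]`

As drawn, from left to right, either reaction is a syn addition of a sulfenic acid to an alkyne over five centres, giving the vinyl sulfoxide.

The single change between the two structures is one group on the quaternary carbon of the alkyne. The propanoyl member carries a propanoyl group there, bonded through its carbonyl carbon and ending in an ethyl chain. The oxazol-2-yl member carries an oxazol-2-yl group at the same position: a five-membered ring of three carbons, one nitrogen and one oxygen, bonded through the ring carbon that lies between nitrogen and oxygen. Each alkyne is terminal: C9 bears a hydrogen, and C6 is bonded to the quaternary carbon, which also holds two methyl groups. The varied group stands on the carbon next to C6 and on no reacting atom. The partner in both reactions is the same sulfenic acid, in which S2 bears a methyl group and O7, and O7 bears H7. In both reactions two bonds form, C6-H7 and C9-S2, and O7-H7 breaks. C6-C9, a triple bond in the alkynes, is a double bond in the products. Each product is a vinyl sulfoxide, with S2 on the terminal carbon C9 and its oxygen drawn doubly bonded to sulfur.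

A barrier means, for both members, the height above the separated molecules; electronic energy and the gas phase apply to every barrier here; no structure is optimised anew for either level: the geometries are those of B3LYP-D3(BJ)/def2-SVP; no lower barrier is named where the two lie within 1.0 kcal/mol.

At B3LYP-D3(BJ)/def2-SVP the barrier is 8.6 kcal/mol for the propanoyl member and 8.0 kcal/mol for the oxazol-2-yl member; the gap, 0.6 kcal/mol, is too close to call.

At B3LYP-D3(BJ)/def2-TZVP the calculation gives 11.3 kcal/mol for the propanoyl member and 9.7 kcal/mol for the oxazol-2-yl member; between the two lies a gap of 1.6 kcal/mol, the oxazol-2-yl member being the lower.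

Between B3LYP-D3(BJ)/def2-SVP and B3LYP-D3(BJ)/def2-TZVP the two barriers move by +2.7 kcal/mol (the propanoyl member) and +1.7 kcal/mol (the oxazol-2-yl member); the gap, the oxazol-2-yl member's barrier less the propanoyl member's, goes from -0.6 kcal/mol to -1.6 kcal/mol: a move of 1.0 kcal/mol.

Across 274 counted pairs of 197 reactions in this class, 1.8 kcal/mol is the median size of a barrier's move and 0.4 kcal/mol that of a gap's; eight of ten gaps move by 0.8 kcal/mol or less; taken over the 119 pairs whose gap is called at B3LYP-D3(BJ)/def2-SVP: the same order at B3LYP-D3(BJ)/def2-TZVP in 102, the other order in none, too close to call in 17; the class's count takes in this pair too.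

Should a further pair of this class come up, what the gap is at B3LYP-D3(BJ)/def2-SVP serves as the estimate at B3LYP-D3(BJ)/def2-TZVP, and eight of ten stay within 0.8 kcal/mol of that; against a gap's 0.4 kcal/mol, a barrier's own median move is 1.8 kcal/mol: twice as much or more; what is counted is what the change of level does to a pair's gap, not the error of either level.

Worked on this pair: a move of 1.0 kcal/mol, beyond the allowance of 0.8 kcal/mol; too close to call at B3LYP-D3(BJ)/def2-SVP, the pair's order is called at B3LYP-D3(BJ)/def2-TZVP: the oxazol-2-yl member has the lower barrier.

How often such an estimate holds was counted on some computed cases of the class; for further cases it may hold less often.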